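A: The bonds to be made and broken can be read from the drawing: `[CH:8](CN(C(=O)CCC)c1[c:4]c(/C=C/C(N2C[C@H](c3ccc(cc32)N)CCl)=O)n(c1)C)=[CH2:3]>>C([C@@H]1CN(C(=O)/C=C/c2n(C)cc3[c:4]2[C@@H:8](CN3C(=O)CCC)[CH2:3])c2cc(ccc21)N)Cl`. C8-C4 forms and C3-C8 becomes single. No bond is marked as breaking outright.

B: What sits on these atoms?

A: C4 is the carbon of the methylated pyrrole ring that carries the unpaired electron and no hydrogen. One ring neighbour of C4 bears the amide nitrogen, and the other bears the unsaturated side chain with the second amide. C8 is the inner alkene carbon of the allyl group on that same amide nitrogen, and C3 is its terminal methylene.

B: So the tether joins C4 to C8 through the neighbouring ring carbon, the nitrogen and one methylene?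

A: Yes, so a ring closes. As drawn, the step is an attack of an aryl radical on an allyl group that makes a five-membered ring.

B: Where does the unpaired electron stand in the product?

A: On C3, a methylene radical attached to C8, outside the new ring.

B: Then the open questions: how far apart are C8 and C4 in the transition structure, and how much has C3-C8 stretched there?

A: The computed geometry shows C8-C4 of length 2.32 Å in the transition structure, with C3-C8 measuring 1.34 Å at the saddle point.

B: And C3-C8 on either side of it?

A: The calculation returns C3-C8 at 1.32 Å at the reactant end of the path and a C3-C8 distance of 1.49 Å at the end of the path. The new bond comes to a C8-C4 distance of 1.51 Å at the path's end.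

B: How high does the barrier lie?

A: For the energies, the zero is the minimum at the start of the path, with gas-phase electronic energy. OrbMol v2 (a neural network potential) yielded structures and energies. The ring closure has a 2.7 kcal/mol barrier. The path was followed from one starting conformer.

B: And the energy balance of the step?

A: The ring closure carries a -34.7 kcal/mol reaction energy from one end of the path to the other. The potential approximates ωB97M-V in def2-TZVPD.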